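The groups next to the reacting atoms can be read straight off the drawing: `CC(C)(C)OC(=O)[C:7](=[CH2:3])[CH2:9][S@@:4](C)=[O:8]>>CC(C)(C)OC(=O)[C:7]([CH2:3][O:8][S:4]C)=[CH2:9]`.

The step drawn here, read from left to right, is a [2,3]-sigmatropic rearrangement of an allylic sulfoxide or selenoxide (the Mislow-Evans type).

In the reactant, C7 carries the tert-butyl ester group and two methylene carbons, C3 and C9. C3 is double-bonded to C7, and C9 is joined by a single bond to S4. S4 carries a methyl group and the oxygen O8, and the drawing gives this sulfur a defined configuration. C3-O8 forms and C9-S4 breaks. C7-C9 rises to a double bond, C3-C7 drops to a single bond, and S4-O8 drops to a single bond. In the product, O8 links C3 to S4, C9 is the methylene end of the new double bond, and S4 is drawn with no stereo mark. At the saddle point, C3, C7, C9, S4 and O8 form a ring of five atoms.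

One level serves throughout, B3LYP-D3(BJ)/def2-SVP, and the energies are electronic; the structures are the gas-phase ones throughout, and a solvent model is laid on them in single-point calculations; the zero of every barrier is the reactant at its lowest located minimum. This step's barrier is 15.1 kcal/mol in the gas phase and 15.8 kcal/mol in a conductor-like polarizable continuum model of acetonitrile: a change of +0.7 kcal/mol. Looking at all 157 counted steps of this class, eight of ten shifts lie from +1.9 kcal/mol to +3.4 kcal/mol, around a median of +2.8 kcal/mol; this step is one of the counted; it lies below that span. Should a further step of the class come up, the barrier in the gas phase plus 2.8 kcal/mol serves as the estimate of the one in the conductor-like model of acetonitrile, the margin being 0.9 kcal/mol (so far does the span reach from its median); such a margin leaves the continuum model's own error aside. For the step at hand, 15.1 kcal/mol plus 2.8 kcal/mol gives 17.9 kcal/mol, while the conductor-like model of acetonitrile gives 15.8 kcal/mol, so that 2.1 kcal/mol lies between the two, outside the margin; with nothing added the gap would be 0.7 kcal/mol: on this step the rule does worse than leaving the barrier as it is. On the same geometries the more reliable ωB97M-V/def2-TZVP gives this step a gas-phase barrier of 26.0 kcal/mol.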